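The bonds to make and break carry their atom labels in the drawing: `CC[C:4](=[CH2:3])[CH:8]=[O:9].C1C[CH:1]=[CH:6]O1>>CC[C:4]1=[CH:8][O:9][C@H:6]2OCC[C@H:1]2[CH2:3]1`. As drawn, from left to right, this step is a hetero-Diels-Alder reaction of a heterodiene with an alkene. C3-C1 and O9-C6 are the two bonds to make. The left side has two molecules. The heterodiene is an unsaturated aldehyde whose four reacting atoms run C3, C4, C8, O9, with double bonds at C3-C4 and C8-O9. C3 is a methylene end, C4 carries an ethyl group, and C8 is the aldehyde carbon with its one hydrogen. The alkene is a five-membered cyclic enol ether with its double bond at C1-C6. The right side has one molecule with two fused rings. C3-C1 ties the methylene end to the alkene carbon C1, and O9-C6 ties the aldehyde oxygen to C6. On the product side, C6 holds two oxygens, O9 and the oxygen of the original ring, which makes it an acetal carbon. C3-C4, C8-O9 and C1-C6 each drop to a single bond, and C4-C8 rises to a double bond. The new six-membered ring holds C3, C4, C8, O9, C6 and C1, and it shares C1-C6 with the five-membered ring. C1 and C6 are both stereocentres in the product, each with one hydrogen. The class is one in which two molecules become one; energies, geometries and harmonic frequencies alike come from B3LYP-D3(BJ)/def2-SVP, gas phase; each reaction energy is the difference between the separate, relaxed molecules of the two sides: what the product side has, less what the reactant side has. The electronic reaction energy of this step, -33.2 kcal/mol, becomes -28.0 kcal/mol with zero-point energy: the correction amounts to +5.2 kcal/mol. The correction is a change in zero-point energy, the energy that every vibration keeps even at absolute zero: where two molecules join, part of their translation and rotation turns into new vibrations, which add to the product side's zero-point energy. Leaving the class aside and counting all 22,029 computed steps in which two molecules become one, none larger than 28 non-hydrogen atoms, the corrections centre on a median of +4.5 kcal/mol, with four in five between +3.4 kcal/mol and +5.6 kcal/mol; for a similar step of a class not counted here: add 4.5 kcal/mol to its electronic reaction energy; margin 1.1 kcal/mol. That margin comes from the classes counted, most of them cycloadditions, and holds less often outside them. Set apart as this class, 174 counted steps show a median correction of +5.3 kcal/mol, with +4.9 kcal/mol to +6.0 kcal/mol for four in five; this step lies inside that range. Knowing the class sharpens the estimate: add 5.3 kcal/mol to the electronic reaction energy of a further step to reach the one with zero-point energy, margin 0.7 kcal/mol, that range's farthest reach from its median; it is the correction's spread that the margin measures: how accurate the reaction energy is at this level is another matter. The coarser rule, worked on this step, gives -28.7 kcal/mol where the calculation has -28.0 kcal/mol: 0.7 kcal/mol apart, inside the coarser rule's margin of 1.1 kcal/mol. With the class's median instead, -33.2 kcal/mol plus 5.3 kcal/mol makes -27.9 kcal/mol, 0.1 kcal/mol away from the computed -28.0 kcal/mol, inside the class's margin of 0.7 kcal/mol; here the class's rule comes nearer.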